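`c1cc(S[C:6]([O:9][CH2:4][CH:1]=[CH2:8])=[S:2])ccn1`

S2-C8 has to form and O9-C4 has to break in the step `c1cc(S[C:6]([O:9][CH2:4][CH:1]=[CH2:8])=[S:2])ccn1>>c1cc(S[C:6](=[O:9])[S:2][CH2:8][CH:1]=[CH2:4])ccn1`. On the left, C4 is the methylene end bound to O9, C1 is the middle carbon of the allyl chain, and C8 is its terminal methylene. C6 bears O9, S2 and the sulfur that leads to the pyridine ring, and that ring is drawn alike on both sides. Reading across to the right, C6-O9 rises to a double bond, S2-C6 drops to a single bond, C4-C1 rises to a double bond and C1-C8 drops to a single bond. As drawn, from left to right, this step is a concerted [3,3] rearrangement of an O-allylic thiono compound to the S-allylic thiolo compound.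

The saddle point and the minima on both sides were optimised at B3LYP-D3(BJ)/def2-SVP in the gas phase. At the saddle point the reacting atoms form a ring of six atoms, in a boat shape. Every other level in this discussion is a single point on those optimised structures. Three questions are open. How high is the barrier at the level of the geometry? What do the other levels give? How far does each of their barriers stand from that first number?

Unless something else is named, an energy here is an electronic energy at B3LYP-D3(BJ)/def2-SVP in the gas phase, and a barrier is counted from the reactant at its lowest located minimum. The calculation gives a 26.0 kcal/mol barrier in electronic energy above the reactant at its lowest located minimum at B3LYP-D3(BJ)/def2-SVP in the gas phase. With the basis set alone changed, single points on those geometries yield a 24.1 kcal/mol barrier in electronic energy above the reactant at its lowest located minimum at B3LYP-D3(BJ)/def2-TZVP//B3LYP-D3(BJ)/def2-SVP in the gas phase. Another functional on that same basis set brings a 27.7 kcal/mol barrier in electronic energy above the reactant at its lowest located minimum at PBE0-D3(BJ)/def2-TZVP//B3LYP-D3(BJ)/def2-SVP in the gas phase. A third functional, taken with two basis sets, brings a 32.7 kcal/mol barrier in electronic energy above the reactant at its lowest located minimum at M06-2X/6-31G(d)//B3LYP-D3(BJ)/def2-SVP in the gas phase on the one and a 31.6 kcal/mol barrier in electronic energy above the reactant at its lowest located minimum at M06-2X/6-311+G(d,p)//B3LYP-D3(BJ)/def2-SVP in the gas phase on the other. The fourth functional comes out at a 33.0 kcal/mol barrier in electronic energy above the reactant at its lowest located minimum at ωB97X-D/def2-SVP//B3LYP-D3(BJ)/def2-SVP in the gas phase.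

Now the reaction energies, from the left side of the step to the right. The optimised structures themselves give a reaction energy of -12.5 kcal/mol in electronic energy between the reactant and the product, each at its lowest located minimum at B3LYP-D3(BJ)/def2-SVP in the gas phase. Single points on the same geometries, in the same order, bring a reaction energy of -15.0 kcal/mol in electronic energy between the reactant and the product, each at its lowest located minimum at B3LYP-D3(BJ)/def2-TZVP//B3LYP-D3(BJ)/def2-SVP in the gas phase and a reaction energy of -14.9 kcal/mol in electronic energy between the reactant and the product, each at its lowest located minimum at PBE0-D3(BJ)/def2-TZVP//B3LYP-D3(BJ)/def2-SVP in the gas phase. Next stand a reaction energy of -10.8 kcal/mol in electronic energy between the reactant and the product, each at its lowest located minimum at M06-2X/6-31G(d)//B3LYP-D3(BJ)/def2-SVP in the gas phase and a reaction energy of -12.3 kcal/mol in electronic energy between the reactant and the product, each at its lowest located minimum at M06-2X/6-311+G(d,p)//B3LYP-D3(BJ)/def2-SVP in the gas phase. The fourth functional closes the series with a reaction energy of -11.7 kcal/mol in electronic energy between the reactant and the product, each at its lowest located minimum at ωB97X-D/def2-SVP//B3LYP-D3(BJ)/def2-SVP in the gas phase.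

That leaves the distance of each barrier from the first number, again in the same order. For the change of basis set alone, from B3LYP-D3(BJ)/def2-SVP to B3LYP-D3(BJ)/def2-TZVP//B3LYP-D3(BJ)/def2-SVP the barrier, counted from the reactant at its lowest located minimum, falls by 1.9 kcal/mol; both barriers are in electronic energy in the gas phase. For the second functional, from B3LYP-D3(BJ)/def2-SVP to PBE0-D3(BJ)/def2-TZVP//B3LYP-D3(BJ)/def2-SVP the barrier, counted from the reactant at its lowest located minimum, rises by 1.7 kcal/mol; both barriers are in electronic energy in the gas phase. For the third functional, on its one basis set, from B3LYP-D3(BJ)/def2-SVP to M06-2X/6-31G(d)//B3LYP-D3(BJ)/def2-SVP the barrier, counted from the reactant at its lowest located minimum, rises by 6.7 kcal/mol; both barriers are in electronic energy in the gas phase. On its other basis set, from B3LYP-D3(BJ)/def2-SVP to M06-2X/6-311+G(d,p)//B3LYP-D3(BJ)/def2-SVP the barrier, counted from the reactant at its lowest located minimum, rises by 5.6 kcal/mol; both barriers are in electronic energy in the gas phase. For the fourth functional, from B3LYP-D3(BJ)/def2-SVP to ωB97X-D/def2-SVP//B3LYP-D3(BJ)/def2-SVP the barrier, counted from the reactant at its lowest located minimum, rises by 7.0 kcal/mol; both barriers are in electronic energy in the gas phase.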